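Start with what is drawn, and take on trust only that: `C[C:6](C#N)=[N+:9]=[N-:2].C/[N:4]=[CH:7]/CC(F)(F)F>>C[C@@:6]1(C#N)[N:9]=[N:2][N:4](C)[C@@H:7]1CC(F)(F)F`. Read the left side atom by atom. C6 carries a methyl group and a cyano group, and a double bond joins it to N9. N9 bears the formal positive charge, and N2, the terminal nitrogen joined to N9, bears the formal negative charge. In the other molecule, C7 carries one hydrogen and a methylene group, and that methylene group bears a trifluoromethyl group. A double bond joins C7 to N4, and N4 carries a methyl group.

Now the right side. Two bonds form, C6-C7 and N2-N4. C6-N9 drops to a single bond, and C7-N4 drops to a single bond. The methyl and cyano groups stay on C6, the hydrogen and the methylene group stay on C7, and the methyl group stays on N4. The product as drawn holds a five-membered ring.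

The step drawn here, read from left to right, is a 1,3-dipolar cycloaddition of a diazo compound to an imine.

What the drawing leaves open is where the transition state lies and how high it stands. A careful reader wants the terms of the count in hand for both. One convention comes at the start: what follows is electronic energy at B3LYP-D3(BJ)/def2-SVP in the gas phase wherever nothing else is named, with each barrier counted from the complex of the two partners. For the bonds, charges are IAO charges and bond orders are Wiberg bond orders in the IAO basis.

Look at the two gaps that must close, C6 to C7 and N2 to N4. How wide are they on the climb? At 24% of the stretch of the path in which the bonds change the electronic energy at B3LYP-D3(BJ)/def2-SVP in the gas phase is 22.5 kcal/mol above the complex of the two partners, with C6-C7 at 2.35 Å (bond order 0.18), N2-N4 at 2.25 Å (0.16).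

Attention stays on the same four atoms, C6, C7, N2 and N4. Where does the transition state lie? The transition state comes at 43% of the stretch of the path in which the bonds change. How far have the bond changes come at that point? Judged by how far the bond changes have come at the transition state, 38% on average (under 40% early, over 60% late), the transition state is early; the per cent of the stretch says where it lies on the way, which is another measure. And how high does it stand? The calculation finds a barrier of 26.5 kcal/mol in electronic energy above the complex of the two partners at B3LYP-D3(BJ)/def2-SVP in the gas phase. A second look gives a barrier of 27.5 kcal/mol in electronic energy above the complex of the two partners at ωB97M-V/def2-TZVP//B3LYP-D3(BJ)/def2-SVP in the gas phase. The path runs in one stage.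

Take C6-C7 and N2-N4 once more: what do they show past the transition state? At 97% of the stretch of the path in which the bonds change the electronic energy at B3LYP-D3(BJ)/def2-SVP in the gas phase is 4.3 kcal/mol below the complex of the two partners, with C6-C7 at 1.60 Å (bond order 0.93), N2-N4 at 1.45 Å (1.04). The point at 97% of that stretch is not the path's end: its energy stands 10.3 kcal/mol above the minimum at the product end of the path. For the whole step the calculation has a reaction energy in electronic energy between the minima at the two ends of the path at B3LYP-D3(BJ)/def2-SVP in the gas phase that comes to -14.6 kcal/mol.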